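`F[C:8]([CH:7]=[CH2:1])=[CH2:9].COC(=O)[C:5](Br)=[CH2:4]`

Two bonds have to be made here: C1-C5 forms and C9-C4 forms. Nothing is broken outright. The diene is `F[C:8]([CH:7]=[CH2:1])=[CH2:9]`, with fluorine on C8, and its two methylene ends are C1 and C9. The alkene partner is `COC(=O)[C:5](Br)=[CH2:4]`; C5 carries both the bromine and the methyl ester group, and C4 is a plain methylene end. As the new bonds close, C1-C7 drops to a single bond, C8-C9 drops to a single bond and C5-C4 drops to a single bond, while C7-C8 rises to a double bond. The product, `COC(=O)[C@@:5]1(Br)[CH2:1][CH:7]=[C:8](F)[CH2:9][CH2:4]1`, is a six-membered carbocycle in which C5 has become a stereocentre bearing bromine and the ester, and the fluorine stands on the remaining double bond.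

At the saddle point the reacting atoms form a ring of six atoms, the diene is s-cis, and the approach is exo. That saddle point and the minima on both sides of it were optimised at B3LYP-D3(BJ)/def2-SVP in the gas phase. Four other levels were then applied as single points to these same structures.

What a synthetic chemist wants from such a result is the height of the barrier. A barrier quoted in a paper always belongs to some level, which leaves two questions open. What does going to each of the other four levels do to this barrier, and by how much? And what are the barriers themselves?

A word on bookkeeping comes before any energy: barriers are counted from the separated molecules; unless something else is named they are given in electronic energy, in the gas phase, at B3LYP-D3(BJ)/def2-SVP.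

The shifts come in the order of the level names, starting with the level closest in name to the geometry's own. For this cycloaddition, going from B3LYP-D3(BJ)/def2-SVP to B3LYP/6-31G(d)//B3LYP-D3(BJ)/def2-SVP, in electronic energy in the gas phase, raises the barrier, counted from the separated molecules, by 9.3 kcal/mol. Keeping that basis set and changing the name in front of it, going from B3LYP-D3(BJ)/def2-SVP to M06-2X/6-31G(d)//B3LYP-D3(BJ)/def2-SVP, in electronic energy in the gas phase, raises the barrier, counted from the separated molecules, by 3.0 kcal/mol. Next are the two levels that share the basis set of the optimisation. For the same saddle point, going from B3LYP-D3(BJ)/def2-SVP to PBE0-D3(BJ)/def2-SVP//B3LYP-D3(BJ)/def2-SVP, in electronic energy in the gas phase, lowers the barrier, counted from the separated molecules, by 1.9 kcal/mol. For the fourth level, going from B3LYP-D3(BJ)/def2-SVP to ωB97X-D/def2-SVP//B3LYP-D3(BJ)/def2-SVP, in electronic energy in the gas phase, raises the barrier, counted from the separated molecules, by 4.2 kcal/mol.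

Now the barriers themselves. For the closing of C1-C5 and C9-C4, the barrier in electronic energy above the separated molecules in the gas phase, always with the saddle point and the minima on both sides as optimised at B3LYP-D3(BJ)/def2-SVP, comes to 11.2 kcal/mol at B3LYP-D3(BJ)/def2-SVP, 20.4 kcal/mol at B3LYP/6-31G(d), 14.2 kcal/mol at M06-2X/6-31G(d), 9.2 kcal/mol at PBE0-D3(BJ)/def2-SVP and 15.3 kcal/mol at ωB97X-D/def2-SVP.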